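Start with what is drawn. The substrate `C[C@H:1]([Br:7])c1ccccc1` carries the bromine Br7 on C1, and C1 also holds a methyl group, a hydrogen and a phenyl ring. The partner `[O-:2]O` is an anion whose charged oxygen O2 is bonded to a second oxygen that bears a hydrogen. In the step O2-C1 forms and C1-Br7 breaks, giving `C[C@@H:1]([O:2]O)c1ccccc1` and `[Br-]`, and the stereodescriptor at C1 changes from one side of the equation to the other.

What would one say about the energies from these drawings alone? The forecaster reasoned that the neighbouring oxygen makes the attacking oxygen an unusually reactive nucleophile. It reasoned that the phenyl ring next to C1 should help the transition state, while the methyl group was expected to add some cost. Bromide was thought to be an excellent leaving group. The forecaster argued that the polar medium would damp the attraction between ion and substrate, so it expected a genuine though low climb. For the overall energy change, the forecaster reasoned that a stronger bond to oxygen would replace a weaker bond to bromine, and that the charge would sit comfortably on the large bromide. It expected the gain to stay moderate, since the forecaster judged the peroxide oxygen a weaker base than an alkoxide.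

Now the energies, with the convention stated once: what follows is electronic energy at ωB97M-V/def2-TZVP on geometries from B3LYP-D3(BJ)/ma-def2-SVP (with p functions on hydrogen) in a conductor-like polarizable continuum model of acetonitrile wherever nothing else is named, with each barrier counted from the separated molecules; the geometries were optimised in that medium too. For the saddle point the calculation finds a barrier of 1.6 kcal/mol in electronic energy above the separated molecules at ωB97M-V/def2-TZVP//B3LYP-D3(BJ)/ma-def2-SVP (with p functions on hydrogen) in a conductor-like polarizable continuum model of acetonitrile. On that climb, the blind forecast of 15.0 kcal/mol for the barrier in electronic energy above the separated molecules at ωB97M-V/def2-TZVP//B3LYP-D3(BJ)/ma-def2-SVP (with p functions on hydrogen) in a conductor-like polarizable continuum model of acetonitrile came out 13.4 kcal/mol too high. The products come out with a reaction energy in electronic energy between the separate, relaxed molecules of the two sides at ωB97M-V/def2-TZVP//B3LYP-D3(BJ)/ma-def2-SVP (with p functions on hydrogen) in a conductor-like polarizable continuum model of acetonitrile that comes to -51.9 kcal/mol. The blind forecast of -18.0 kcal/mol for the reaction energy in electronic energy between the separate, relaxed molecules of the two sides at ωB97M-V/def2-TZVP//B3LYP-D3(BJ)/ma-def2-SVP (with p functions on hydrogen) in a conductor-like polarizable continuum model of acetonitrile came out 33.9 kcal/mol too high.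

The quoted climb depends on where the count starts. The two partners form a complex on the way to the saddle point, and counting from it yields a barrier of 6.4 kcal/mol in electronic energy above the complex of the two partners at ωB97M-V/def2-TZVP//B3LYP-D3(BJ)/ma-def2-SVP (with p functions on hydrogen) in a conductor-like polarizable continuum model of acetonitrile. At the level of the geometries themselves, counted from the complex of the two partners the barrier in electronic energy at B3LYP-D3(BJ)/ma-def2-SVP (with p functions on hydrogen) in a conductor-like polarizable continuum model of acetonitrile is 3.2 kcal/mol higher than counted from the separated molecules. One caution: in a basis of this size each partner borrows the other's basis functions once the two are close, which lowers the complex and the transition state by a few kcal/mol against the separated molecules (basis-set superposition).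

The other thing that was varied is the level of theory: keeping the structures of the saddle point and of the minima on both sides as B3LYP-D3(BJ)/ma-def2-SVP (with p functions on hydrogen) gave them, the barrier in electronic energy above the separated molecules in a conductor-like polarizable continuum model of acetonitrile is 0.9 kcal/mol at B3LYP-D3(BJ)/ma-def2-SVP (with p functions on hydrogen), 0.2 kcal/mol at PBE0-D3(BJ)/def2-TZVP, 3.0 kcal/mol at ωB97X-D/def2-TZVP and 1.6 kcal/mol at ωB97M-V/def2-TZVP.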